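Notes to self, starting from the drawings. The ring partner is `Br[c:7]1o[cH:6][cH:4][cH:1]1`: bromine sits on C7, right beside the ring oxygen, and C6 is the hydrogen-bearing carbon on the other side of that oxygen. Around the carbon side of the ring, C1 is joined to C7 and C4 is joined to C6. The aldehyde partner is what varies. In one member it is `FC(F)[CH:5]=[O:9]`, with the difluoromethyl group on the carbonyl carbon C5; in the other it is `CC(=O)OC[CH:5]=[O:9]`, with the acetoxymethyl group on C5. O9 is the carbonyl oxygen in both. The whole change is that one group, and it stands on an atom that gains a bond.

The reaction as drawn for the difluoromethyl member: `Br[c:7]1o[cH:6][cH:4][cH:1]1.FC(F)[CH:5]=[O:9]>>FC(F)[C@@H:5]1[C@@H:6]2O[C@@:7](Br)([CH:1]=[CH:4]2)[O:9]1`. Two bonds form, C6-C5 and C7-O9. C4-C1 rises to a double bond, and C6-C4, C1-C7 and C5-O9 each drop to a single bond. Reading round the labels, C6, C4, C1, C7, O9 and C5 make a ring of six atoms in the product, with the bromine still on C7.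

The forecaster reasoned that a more electrophilic carbonyl should give a lower barrier. It thought the two fluorines on the carbon attached to C5 would pull strongly by induction with no compensating donation. The forecaster expected the acetoxymethyl group to withdraw only mildly, with its ester one carbon removed, and mistakenly thought the ester able to donate a little through its oxygen lone pairs, which that saturated carbon in fact keeps out of conjugation with the aldehyde carbonyl. The forecaster judged that this electronic difference would decide the pair. The forecaster concluded that the difluoromethyl member should have the lower barrier and guessed a size for the gap.

The setting, unless another is named: electronic energy, ωB97M-V/def2-TZVP//B3LYP-D3(BJ)/def2-SVP, the gas phase, with a barrier measured from the separated molecules. The members are compared by their exo transition states, and the endo ones are left out. The blind forecast that the difluoromethyl member would have the lower barrier holds: the barrier in electronic energy above the separated molecules at ωB97M-V/def2-TZVP//B3LYP-D3(BJ)/def2-SVP in the gas phase for the difluoromethyl member, 17.8 kcal/mol, is lower than that for the acetoxymethyl member, 23.2 kcal/mol. Put as a difference, the barrier in electronic energy above the separated molecules at ωB97M-V/def2-TZVP//B3LYP-D3(BJ)/def2-SVP in the gas phase of the acetoxymethyl member lies 5.4 kcal/mol above that of the difluoromethyl member. The blind forecast of 3.0 kcal/mol for the gap by which the difluoromethyl member would lie below the other, both barriers taken in electronic energy above the separated molecules at ωB97M-V/def2-TZVP//B3LYP-D3(BJ)/def2-SVP in the gas phase, came out 2.4 kcal/mol too small.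

Now the two transition states, one bond at a time. The charges are IAO charges and the bond orders are of Wiberg's kind, in the IAO basis, at B3LYP-D3(BJ)/def2-SVP. The group stands on C5. The bond to ask about is therefore C6-C5, and then its partner C7-O9. C6-C5 is further along than C7-O9 at the transition state of the difluoromethyl member. Turning to the other aldehyde, at the transition state of the acetoxymethyl member, C7-O9 is less advanced than C6-C5. On the carbon that carries the group, the charge on C5 at the transition state of the acetoxymethyl member, 0.13 e, is more positive than that at the transition state of the difluoromethyl member, 0.10 e. For the remaining measures of the saddle point, the two members are about the same in the mean share of their change in bond order that the two forming bonds have made, the charge on C6, the charge on C7, the charge on O9 and the synchronicity, all at the transition state. As for its place on the path, the transition state is central in both members.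

At the end of the step, the reaction energy in electronic energy between the separate, relaxed molecules of the two sides at ωB97M-V/def2-TZVP//B3LYP-D3(BJ)/def2-SVP in the gas phase for the acetoxymethyl member, -2.8 kcal/mol, is higher than that for the difluoromethyl member, -6.5 kcal/mol. Finally, the barrier in electronic energy above the separated molecules at B3LYP-D3(BJ)/def2-SVP in the gas phase for the acetoxymethyl member, 20.8 kcal/mol, is higher than that for the difluoromethyl member, 15.5 kcal/mol.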